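As drawn, in `C/[N:2]=[CH:5]/[CH:9]=[CH:7]\[O:1][C:6](=O)c1cccnc1>>C[N:2](/[CH:5]=[CH:9]\[CH:7]=[O:1])[C:6](=O)c1cccnc1` a methyl group sits on N2 and a pyridine ring on the carbonyl carbon C6.

As drawn, from left to right, this step is a 1,5-shift of an acyl group from oxygen to nitrogen.

The reactant is an enol ester joined to an imine. O1 is the single-bonded ester oxygen, the link between the acyl carbon C6 and the vinyl carbon C7. The vinyl unit is attached through C9 to the imine carbon C5, and the imine nitrogen N2 bears no acyl group. The product is an isomer of the reactant, with a tertiary amide at one end of its chain and an aldehyde at the other. N2 is now the amide nitrogen, and O1 is the aldehyde oxygen on C7. Between the two ends, C5 and C9 are the carbons of an alkene, and N2 stands on that alkene as the nitrogen of an enamide. One single bond is new on the product side: N2-C6 forms. One single bond is gone: O1-C6 breaks. Along the chain, N2-C5 drops to a single bond and C9-C7 drops to a single bond. C5-C9 rises to a double bond, and C7-O1 rises to a double bond.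

The class is one in which one molecule becomes another; a single level serves throughout, B3LYP-D3(BJ)/def2-SVP in the gas phase, for geometries and harmonic frequencies too; each reaction energy is the difference between the reactant and the product, each at its lowest located minimum: what the product side has, less what the reactant side has; 298.15 K, every species an ideal gas at 1 atm. This step's reaction energy is -6.2 kcal/mol in electronic energy and -4.8 kcal/mol in free energy: a correction of +1.4 kcal/mol. The entropy term alone comes to +0.8 kcal/mol: as many molecules leave as entered, and what changes is mostly vibration; zero-point energy and thermal enthalpy make up the other +0.6 kcal/mol of the correction. Whatever the class, over 14,077 computed steps in which one molecule becomes another, the largest with 26 non-hydrogen atoms, around a median of 0.0 kcal/mol, four in five of the corrections lie from -1.7 kcal/mol to +2.8 kcal/mol; a step of an unknown class can go by its electronic reaction energy alone, give or take 2.8 kcal/mol. In this one class 156 steps are counted: median correction +1.4 kcal/mol, four fifths of them between +0.5 kcal/mol and +2.4 kcal/mol; this step's own correction lies inside that range. To estimate the reaction energy in free energy of a further step of this class, add 1.4 kcal/mol to its electronic reaction energy and allow 1.0 kcal/mol, that range's farthest reach from its median; the two margins come from how far the corrections scatter; the error of the level itself is in neither. On this step the coarser rule adds nothing: -6.2 kcal/mol against -4.8 kcal/mol computed, 1.4 kcal/mol apart, inside the coarser rule's margin of 2.8 kcal/mol. The class's rule on this step: -6.2 kcal/mol plus 1.4 kcal/mol gives -4.8 kcal/mol, which is the computed value to the tenth; the nearer estimate is the class's.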